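Notes to self on this ring step, read from the reactant end, where every ring bond is still in place. The labelled scheme goes down here so I can keep checking atoms against it: `CC(=O)[N:5]1[CH:9]=[C:2](C)[CH2:1]1>>CC(=O)/[N:5]=[CH:9]/[C:2](C)=[CH2:1]`.

As drawn, from left to right, this step is a ring opening of N-acyl-2-azetines to N-acyl-1-azadienes.

Walk round the left side of the arrow: N5 goes to C9, C9 to C2, C2 to C1, and C1 back to N5. That makes a four-membered ring of three carbons and one nitrogen. The ring's double bond joins C9 and C2. C9 carries one hydrogen and C1 carries two. C2 bears the methyl group. N5 bears the acetyl group, attached through its carbonyl carbon.

Now the right side of the arrow. The ring is gone and an open chain stands in its place: a methylene end at C1, then C2 with its methyl group, then C9, then N5 with its acetyl group. Both substituents stay on the atoms that held them on the left.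

Reading the two sides against each other, N5-C1 breaks, and it is the one bond drawn as broken. N5-C9 rises to a double bond. C2-C1 rises to a double bond. C9-C2 drops to a single bond. The atoms to keep an eye on are N5 and C1.

Conventions for these notes: energies are given in electronic energy at B3LYP-D3(BJ)/def2-SVP in the gas phase and a barrier is counted from the minimum at the reactant end of the path, unless something else is named. Also, by bond order is meant the Wiberg bond order in the IAO basis, by charge the IAO charge.

Take N5-C1 in the calculation: at 25% of the stretch of the path in which the bonds change, the electronic energy at B3LYP-D3(BJ)/def2-SVP in the gas phase is 22.6 kcal/mol above the minimum at the reactant end of the path, with N5-C1 at 1.80 Å (bond order 0.84).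

Where does the transition state lie? The transition state is reached at 56% of the stretch of the path in which the bonds change.

How far has the bond change come at that point? Judged by how far the bond change has come at the transition state, 47% (under 40% early, over 60% late), the transition state is central; the per cent of the stretch says where it lies on the way, which is another measure.

And where along the stretch does N5-C1 reach the middle of its own change? N5-C1 is half changed at 58% of the stretch of the path in which the bonds change.

The path runs in one stage.

How high is the top of the path? The computed answer is a barrier of 35.0 kcal/mol at B3LYP-D3(BJ)/def2-SVP in the gas phase, in electronic energy, above the minimum at the reactant end of the path. Right beside it goes a barrier of 37.3 kcal/mol at ωB97M-V/def2-TZVP//B3LYP-D3(BJ)/def2-SVP in the gas phase, in electronic energy, above the minimum at the reactant end of the path.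

Then N5-C1 once more, as computed: at 75% of the stretch of the path in which the bonds change, the electronic energy at B3LYP-D3(BJ)/def2-SVP in the gas phase is 29.5 kcal/mol above the minimum at the reactant end of the path, with N5-C1 at 2.21 Å (bond order 0.29).

At 75% of that stretch the path is not yet at its end: the energy there lies 38.8 kcal/mol above the minimum at the product end of the path. The calculation assigns the step a reaction energy of -9.3 kcal/mol at B3LYP-D3(BJ)/def2-SVP in the gas phase, in electronic energy, between the minima at the two ends of the path.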